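Two bonds change their partners in `C=[CH:8]/[C:5](=[CH:3]/N)[NH2:9]>>C=[CH:8][CH:3](N)[C-:5]=[NH2+:9]`. As drawn, the reactant is a chain of four carbons with two carbon-carbon double bonds and two amino groups; the product keeps the terminal vinyl group and bears a formally anionic carbon next to an iminium nitrogen. The vinyl group migrates from one carbon of the enamine double bond to the other: C3-C8 forms, and C5-C8 breaks.

The IAO charges on the labelled atoms, at B3LYP-D3(BJ)/def2-SVP, in e, each at the reactant end of the path, at the transition state and at the product end: N9 -0.55, -0.43, -0.33; C5 0.01, -0.12, -0.18; C8 -0.14, -0.10, -0.11; C3 -0.02, 0.01, -0.02. C5 is the carbon that bears the vinyl group and an amino group in the reactant and is drawn with the formal negative charge in the product; the largest shift toward negative charge among the labelled atoms on the way to the transition state is C5's: 0.13 e. N9 is the nitrogen of the amino group attached to C5, drawn neutral in the reactant and as the iminium nitrogen in the product; the largest shift toward positive charge among the labelled atoms on the way to the transition state is N9's: 0.12 e.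

Bond by bond, the Wiberg order (IAO basis, at B3LYP-D3(BJ)/def2-SVP) at the reactant end of the path, the transition state, the product end: C3-C8 0.01, 0.65, 0.99; C5-C8 1.14, 0.62, 0.03; N9-C5 1.03, 1.30, 1.69; C3-C5 1.61, 1.19, 1.00. C8 is the inner carbon of the vinyl group, and at the transition state it closes a ring of three atoms with C3 and C5; among the bonds that form or break the one furthest along at the transition state is C3-C8, which forms, at 65% of its change in bond order; the one least far along is C5-C8, which breaks, at 47%. The synchronicity at the transition state is 0.84: it is counted only over the bonds that form or break (C3-C8 and C5-C8), not over those that only change their order, and 1 would mean that all of them have gone through the same share of their change in bond order. The Wiberg orders of an atom's own changing bonds, summed at the reactant end of the path, then at the transition state, then at the product end: C5 (C5-C8, N9-C5 and C3-C5): 3.78, 3.11, 2.72, with a value at the transition state that is neither its lowest nor its highest by as much as 0.10. For the migration of the vinyl group from C5 to C3 the calculation gives a barrier in electronic energy above the minimum at the reactant end of the path at ωB97M-V/def2-TZVP//B3LYP-D3(BJ)/def2-SVP in the gas phase that comes to 64.6 kcal/mol.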